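`COC(=O)c1ccc([C@H:4]([CH:6]=[CH2:9])[S:3][C:1]#[N:8])cc1>>COC(=O)c1ccc(/[CH:4]=[CH:6]\[CH2:9][N:8]=[C:1]=[S:3])cc1`

`C1CCC([C@@H:4]([CH:6]=[CH2:9])[S:3][C:1]#[N:8])C1>>C1CCC(/[CH:4]=[CH:6]\[CH2:9][N:8]=[C:1]=[S:3])C1`

As drawn, from left to right, either reaction is a [3,3]-sigmatropic rearrangement of an allylic cyanate or thiocyanate to an isocyanate or isothiocyanate.

The 4-(methoxycarbonyl)phenyl member and the cyclopentyl member share one reacting framework: an allyl unit of C4, C6 and C9, with a double bond between C6 and C9, and a thiocyanate group on C4, attached through S3 and running through C1 to the terminal N8. C4 carries one hydrogen and is a stereocentre, and C9 is a methylene end. In both reactions N8-C9 forms and S3-C4 breaks. Of the bonds that remain, C1-S3 rises to a double bond, C4-C6 rises to a double bond, C6-C9 drops to a single bond, and the triple bond N8-C1 becomes a double bond. The reacting atoms form a ring of six atoms at the transition state. The one group that is changed stands on C4, an atom that loses a bond, and it lies outside the ring of reacting atoms. In the 4-(methoxycarbonyl)phenyl member, C4 bears a benzene ring with a methyl ester para to C4. In the cyclopentyl member, C4 bears a saturated ring of five carbon atoms, attached through one of them. Each product is an allylic isothiocyanate: N8 now sits on the methylene C9, and C1 links N8 to S3. The new double bond C4-C6 is drawn as the Z alkene, with the changed group and C9 on the same side, and C4 is no longer a stereocentre.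

Both members' barriers are counted from the reactant at its lowest located minimum; each structure is the one optimised in the gas phase, with the solvent model added by a single-point calculation; the kind of energy and the level stay the same throughout: electronic energy, at B3LYP-D3(BJ)/def2-SVP; at 1.0 kcal/mol or less a gap counts as too close to call.

For the 4-(methoxycarbonyl)phenyl member the barrier in the gas phase is 15.2 kcal/mol, for the cyclopentyl member it is 17.5 kcal/mol: the two lie 2.3 kcal/mol apart, and the 4-(methoxycarbonyl)phenyl member has the lower barrier.

The barriers in a conductor-like polarizable continuum model of toluene are 15.3 kcal/mol for the 4-(methoxycarbonyl)phenyl member and 17.3 kcal/mol for the cyclopentyl member; between the two lies a gap of 2.0 kcal/mol, the 4-(methoxycarbonyl)phenyl member being the lower.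

Going from the gas phase to the conductor-like model of toluene, the barrier of the 4-(methoxycarbonyl)phenyl member moves by +0.1 kcal/mol, that of the cyclopentyl member by -0.2 kcal/mol: the gap (the cyclopentyl member's barrier less the 4-(methoxycarbonyl)phenyl member's) goes from +2.3 kcal/mol to +2.0 kcal/mol and so moves by 0.3 kcal/mol.

Among 212 counted pairs that 155 reactions of the class form, by size, the median move is 0.6 kcal/mol for a barrier and 0.4 kcal/mol for a gap, and eight gaps of ten move by 1.0 kcal/mol or less; where the gap is called in the gas phase, in 144 pairs, the order holds in the conductor-like model of toluene in 140, turns in none and is too close to call in 4; the class's count takes in this pair too.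

If a further pair of this class is in question, the gap in the conductor-like model of toluene is usually found within 1.0 kcal/mol of the gap in the gas phase; a barrier by itself moves by 0.6 kcal/mol in the median, more than a gap (0.4 kcal/mol) but less than twice as far; these numbers leave aside how near the continuum model comes to the truth.

With 0.3 kcal/mol, the move of this pair's gap lies within the allowance of 1.0 kcal/mol; and the order stands: the lower barrier is the 4-(methoxycarbonyl)phenyl member's in the gas phase and in the conductor-like model of toluene.

How often such an estimate holds was counted on some computed cases of the class; for further cases it may hold less often.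

Outside that comparison, on the same geometries, the more reliable ωB97M-V/def2-TZVP gives gas-phase barriers of 25.7 kcal/mol for the 4-(methoxycarbonyl)phenyl member and 26.6 kcal/mol for the cyclopentyl member. By those values the two barriers are too close to rank. In toluene, by the same solvent shifts as above, they become 25.8 kcal/mol for the 4-(methoxycarbonyl)phenyl member and 26.4 kcal/mol for the cyclopentyl member, so there the two barriers are too close to rank.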